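I start with the drawn structures: `O[C@@H]1C[C@H](O)[C@H]2O[C@H]2[C@@H]1[OH:9].CC(C)[C:8](=O)[n+:7]1ccc(N2CCCC2)cc1.C[C:4](=O)[O-:2]>>CC(C)[C:8](=O)[O:9][C@H]1[C@@H]2O[C@@H]2[C@@H](O)C[C@H]1O.C[C:4](=O)[OH:2].c1c[n:7]ccc1N1CCCC1`. The substrate is a six-membered carbon ring with three hydroxyl groups and a fused epoxide. O9 is one of those hydroxyl oxygens and carries H9. Its ring carbon is bonded to an epoxide carbon. C8 is a carbonyl carbon with an isopropyl group. It is bonded to N7, the positively charged ring nitrogen of the isobutyryl pyrrolidinopyridinium. O2 is a negatively charged oxygen of the acetate. As drawn, O9-C8 and H9-O2 form, while C8-N7 and O9-H9 break.

In kind, the step is an acyl transfer from an acyl pyridinium ion to an alcohol, with a carboxylate taking the proton.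

The forecaster saw the drawings, the bonds that change, the method and the questions, and no number. I follow its reasoning one item at a time.

The barrier comes first. The forecaster pictured a tight ion pair in the gas phase. Part of its electrostatic attraction should be given up at the saddle point. The forecaster argued that acetate would be a powerful base in the gas phase and that the loss of the charges would be a strong driving force. The isobutyryl group should hamper attack at C8. The ring substituents and the epoxide should make O9 a less nucleophilic alcohol. The pyrrolidino group should stabilise the acylpyridinium and reduce its electrophilicity. The forecaster judged that these effects would raise the barrier.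

Now C8-N7. The forecaster reasoned that the pyridine would be a good leaving group. It should stay partly attached at the saddle point, and C8-N7 should be stretched.

Then O9-H9. The forecaster thought that the gas-phase basicities of the alcohol and acetic acid would be close. H9 should lie past the normal hydroxyl length and near the midpoint.

I turn to the calculation. OrbMol v2 (a neural network potential) yielded both energies and geometries. The potential was fitted to ωB97M-V/def2-TZVPD. A small network taught on like steps at the potential's target DFT level corrected each electronic energy. Barriers count from the path's first minimum, as gas-phase electronic energy; in that minimum the molecules lie together as one complex.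

I take the overall energy of the step. The calculation returns an energy of reaction of -10.7 kcal/mol, between the path's two minima, where the products remain together as one complex.

Next, how high is the saddle point? The climb comes out as an activation barrier of 14.0 kcal/mol. The blind forecast of 13.0 kcal/mol for the barrier came out 1.0 kcal/mol too low. A single arrangement and conformer of the partners was followed, and a lower one is not ruled out.

I commit to the forming bonds now. The optimised structures place O9-C8 at 1.77 Å at the saddle point and O9-C8 at 1.37 Å at the end of the path. For the proton's new partner I find an H9-O2 distance of 1.24 Å at the saddle point and H9-O2 at 0.98 Å at the path's product end.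

The bond orders are Wiberg values, taken from GFN2-xTB. On that scale I note an O9-C8 bond order of 0.45 at the transition state and an H9-O2 bond order of 0.39. In the acetate I note a C4-O2 bond order of 1.35.

Now the bond to the ring nitrogen. The computed geometries have a C8-N7 separation of 1.46 Å at the reactant end and C8-N7 at 1.56 Å at the saddle. The forecast of 1.80 Å for C8-N7 turned out 0.24 Å too long. Its partner figure is a C8-N7 bond order of 0.77.

One bond remains, the hydroxyl bond that gives up the proton. Its computed figure is an O9-H9 bond order of 0.43. For its length I find O9-H9 at 0.99 Å at the reactant end of the path and O9-H9 at 1.17 Å in the transition structure. The forecast of 1.25 Å for O9-H9 proved 0.08 Å too long. The electronic energies include no zero-point energy, while a hydrogen moves in this step. Not drawn is a hydrogen bond at all three points, from a hydroxyl hydrogen that stays on its atom to an oxygen (one bond from C4). A hydrogen bond that is not drawn joins a hydroxyl hydrogen of the substrate that stays on its atom to a carboxylate oxygen of the acetate (one bond from C4) at the start and at the saddle point. The path ends with the pyridine off the carbon, and a shallow adduct in between cannot be ruled out at the reference level.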